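`N/[CH:7]=[C:1](/N)[CH:11]=[CH2:9]>>N[CH:7]1[CH2:9][CH:11]=[C:1]1N` and `N[c:12]1[n:4][c:3](O)[cH:14][nH:13]1>>N[C+:12]1[N-:4][C+:3](O)[CH2:14][N-:13]1` are two computed reactions that share no molecule; in the order of the drawings they are called the first reaction and the second reaction. Each starts from a single molecule and ends as a single molecule with the same atoms in it.

The first reaction starts from `N/[CH:7]=[C:1](/N)[CH:11]=[CH2:9]`, an open chain of four carbon atoms with two carbon-carbon double bonds set one single bond apart. The chain runs C7, C1, C11, C9. C7 is one end of the chain and bears an amino group and one hydrogen. C1, next to it, bears the other amino group. C11 carries one hydrogen, and C9 is the unsubstituted methylene end. In the reactant the two ends, C7 and C9, are separated by the two inner carbons. In the product `N[CH:7]1[CH2:9][CH:11]=[C:1]1N` they are joined: C7-C9 forms, the one new bond of the drawing. The three bonds of the old chain all change their drawn order. C1-C7 drops to a single bond, C1-C11 rises to a double bond, and C11-C9 drops to a single bond. The product is a four-membered carbon ring with one double bond in it. The amino group on C1 now stands on a carbon of that double bond, and the amino group on C7 stands on the saturated ring carbon next to it; C9 remains a methylene group. At the transition state the reacting atoms C7, C1, C11 and C9 form a ring of four atoms. How high is the barrier to this ring closure, and what does it come to in each kind of energy? All barriers here stand at ωB97M-V/def2-TZVP on geometries from B3LYP-D3(BJ)/def2-SVP in the gas phase; each barrier is counted from the minimum at the reactant end of the path. Temperature 298.15 K; zero-point and thermal terms from the frequencies at B3LYP-D3(BJ)/def2-SVP. The barrier of the first reaction, kind by kind, in kcal/mol: 46.2 (electronic energy), 45.0 (with zero-point energy), 44.5 (enthalpy), 45.7 (free energy, harmonic, 1 atm), 45.6 (free energy, low modes after Grimme, 1 M).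

The second reaction starts from `N[c:12]1[n:4][c:3](O)[cH:14][nH:13]1`, a five-membered ring of three carbon atoms and two nitrogen atoms. Going round, the ring atoms are C12, N4, C3, C14 and N13. C12 lies between the two nitrogens and bears an amino group. C3 bears a hydroxy group, C14 carries one hydrogen, N13 carries the hydrogen H13, and N4 carries none. One hydrogen changes its place: N13-H13 breaks and C14-H13 forms. N13 and C14 are direct neighbours in the ring, and H13 passes from one ring atom to the adjacent one. In the product `N[C+:12]1[N-:4][C+:3](O)[CH2:14][N-:13]1` the ring is still five-membered, made of the same atoms, with the amino and hydroxy groups on the same carbons. C14 has become a methylene carbon, and N13 has no hydrogen left. The drawing of the product places formal charges on four ring atoms: positive on C12 and C3, negative on N4 and N13. The reactant is drawn with no formal charge at all. What does the barrier of this hydrogen shift come to in the same five kinds of energy? The barrier of the second reaction, kind by kind, in kcal/mol: 43.4 (electronic energy), 40.4 (with zero-point energy), 40.1 (enthalpy), 40.7 (free energy, harmonic, 1 atm), 40.7 (free energy, low modes after Grimme, 1 M).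

Set side by side, the drawings show several likenesses. Each reactant bears an amino group on an unsaturated carbon, each reaction keeps all its substituents where they were, and each product holds a methylene group inside a ring. The drawings also show several differences. The first reaction turns an open chain into a ring, and its named atoms are all carbon. The second reaction begins and ends with a ring of unchanged size, its named atoms include nitrogen and hydrogen beside carbon, and its product is drawn with formal charges where the product of the first reaction has none. In the first reaction one bond forms and none breaks; in the second reaction one bond forms and one breaks. As for the kinds of atom and the count of molecules, one or more of the bonds that form or break in the second reaction end at a hydrogen atom, in the first reaction none does; both start from one molecule and end as one. What does the zero-point energy do to each barrier? Adding zero-point energy moves the second reaction's barrier by -3.0 kcal/mol and the first reaction's by -1.2 kcal/mol: the second reaction's step is the lower by 1.8 kcal/mol. And the step that follows the enthalpy? Going from enthalpy to free energy (harmonic, 1 atm) moves the first reaction's barrier by +1.2 kcal/mol and the second's by +0.6 kcal/mol: about the same step in both. Where does each zero-point step stand among computed reactions of its own kind? The first reaction's zero-point step, -1.2 kcal/mol, lies between the first and the last tenth of the 4,051 computed reactions from one molecule with no hydrogen among the atoms whose bonds form or break: median -1.8 kcal/mol, first and last tenth -3.3 kcal/mol and -0.8 kcal/mol. The second reaction's zero-point step, -3.0 kcal/mol, lies between the first and the last tenth of the 2,900 computed reactions from one molecule with a hydrogen among the atoms whose bonds form or break: median -3.7 kcal/mol, first and last tenth -5.5 kcal/mol and -2.6 kcal/mol. What does the change of standard state do in the fifth kind of energy? Moving the standard state from 1 atm to 1 M leaves both free-energy barriers as they are: in each reaction one species goes in and one saddle point comes out. How do the two barriers stand to each other at the two ends of the series? In electronic energy the first reaction's barrier is the higher by 2.8 kcal/mol, in free energy (low modes after Grimme, 1 M) by 4.9 kcal/mol: the gap has grown by 2.1 kcal/mol. How common is this ordering of the two zero-point steps? As in 81 of 100 pairs of this kind, the reaction with a hydrogen among the atoms whose bonds form or break has the lower zero-point step.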